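Two bonds to track in `CC(=O)c1cc[c:3]([O:5]/[C:1](C(F)(F)F)=[N:6]/C)cc1>>CC(=O)c1cc[c:3]([N:6](C)[C:1](C(F)(F)F)=[O:5])cc1`: C3-N6 forms and C3-O5 breaks. C3 is the ring carbon para to the acetyl group, and on the left it carries O5. O5 is bonded to C1, which bears the trifluoromethyl group and is drawn double to N6, and N6 carries a methyl group. On the right C3 carries N6, N6 keeps its methyl group, and C1 keeps its trifluoromethyl group. O5-C1 rises to a double bond, and C1-N6 drops to a single bond. So the ring moves from O5 to N6, and C1 ends up as a carbonyl carbon. As drawn, from left to right, this step is a Chapman rearrangement.

Note to self: one saddle point can carry several barrier numbers, all correct. How high does this one stand above the reactant? How far does each change in the kind of energy move that number, and in which direction? And where does the step end relative to its start?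

Barriers are counted from the reactant at its lowest located minimum; unless something else is named they are given in electronic energy, in the gas phase, at ωB97M-V/def2-TZVP//B3LYP-D3(BJ)/def2-SVP. Starting from the bare electronic energy, the saddle point carries a barrier in electronic energy above the reactant at its lowest located minimum at ωB97M-V/def2-TZVP//B3LYP-D3(BJ)/def2-SVP in the gas phase that comes to 41.0 kcal/mol. Zero-point energy is the vibrational energy that a molecule retains even at absolute zero. With that term included, the calculation gives a barrier in electronic energy with zero-point energy above the reactant at its lowest located minimum at ωB97M-V/def2-TZVP//B3LYP-D3(BJ)/def2-SVP in the gas phase that comes to 39.2 kcal/mol. Moving on to enthalpy, the step has a barrier in enthalpy above the reactant at its lowest located minimum at ωB97M-V/def2-TZVP//B3LYP-D3(BJ)/def2-SVP in the gas phase that comes to 39.3 kcal/mol. Free energy is next, and the harmonic treatment brings a barrier in free energy (harmonic, 1 atm) above the reactant at its lowest located minimum at ωB97M-V/def2-TZVP//B3LYP-D3(BJ)/def2-SVP in the gas phase that comes to 39.3 kcal/mol. What about the low modes? Treating them after Grimme leaves a barrier in free energy (low modes after Grimme, 1 atm) above the reactant at its lowest located minimum at ωB97M-V/def2-TZVP//B3LYP-D3(BJ)/def2-SVP in the gas phase that comes to 39.3 kcal/mol. The last thing to vary is the standard state, and the harmonic treatment there brings a barrier in free energy (harmonic, 1 M) above the reactant at its lowest located minimum at ωB97M-V/def2-TZVP//B3LYP-D3(BJ)/def2-SVP in the gas phase that comes to 39.3 kcal/mol. With both choices applied, the number for my notes is a barrier in free energy (low modes after Grimme, 1 M) above the reactant at its lowest located minimum at ωB97M-V/def2-TZVP//B3LYP-D3(BJ)/def2-SVP in the gas phase that comes to 39.3 kcal/mol.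

Where does the step lead? The path ends with a reaction energy of -18.2 kcal/mol in electronic energy between the minima at the two ends of the path at ωB97M-V/def2-TZVP//B3LYP-D3(BJ)/def2-SVP in the gas phase. The geometry method gives a reaction energy of -19.8 kcal/mol in electronic energy between the minima at the two ends of the path at B3LYP-D3(BJ)/def2-SVP in the gas phase.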